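Here is the reaction as drawn, and I start with what sits on the reacting atoms: `FC(F)[C:5]([CH:2]=[C:8]=[O:3])=[O:4].FC(F)(F)/[N:1]=[CH:6]/c1ccccc1>>FC(F)[C:5]1=[CH:2][C:8](=[O:3])[N:1](C(F)(F)F)[C@H:6](c2ccccc2)[O:4]1`. On the left stands a ketene: C8 is double-bonded to O3 and to C2. C2 carries one hydrogen and is joined to C5, a ketone carbon with its oxygen O4 and a difluoromethyl group. On the right stands an imine: N1 carries a trifluoromethyl group, and C6 carries one hydrogen and a phenyl ring.

Read along the first partner and O4, C5, C2 and C8 are joined in that order, as a run of double bond, single bond, double bond. The ends of that run are O4 and C8. The imine brings one double bond, N1-C6, and its ends are N1 and C6. Which end meets which? The product answers that as drawn: C8 ends up bonded to N1, and O4 ends up bonded to C6.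

Look at what each atom has become. C8 is now the carbonyl carbon of an amide, with O3 still double-bonded to it and N1 as the amide nitrogen, which keeps its trifluoromethyl group. C6 now carries O4 and N1 beside its hydrogen and phenyl ring, and it is drawn as a stereocentre. C5 keeps the difluoromethyl group and now carries O4 as a ring oxygen. C2 keeps its hydrogen. Four atoms from the ketene partner and two from the imine make up the product, a six-membered ring holding one nitrogen and one oxygen.

Each number in a solvent rests on single points at the gas-phase geometries, in electronic energy at B3LYP-D3(BJ)/def2-SVP, and is set against the gas phase; the barrier is counted from the complex of the two partners; up to 0.5 kcal/mol counts as about the same. For this step the calculation finds a barrier of 7.0 kcal/mol in the gas phase. For acetonitrile, the conductor-like model raises the barrier by 1.1 kcal/mol; SMD raises it by 1.1 kcal/mol. For toluene, the conductor-like model raises the barrier by 0.6 kcal/mol; SMD raises it by 0.2 kcal/mol: the second counts as about the same as in the gas phase. In the conductor-like model the barrier comes out about the same in acetonitrile and in toluene: 0.5 kcal/mol apart. Charges are IAO charges. The labelled atoms are the imine atoms N1 and C6, the ketone atoms C5 and O4, and the ketene atoms C2, C8 and O3, and at them C8-N1 and O4-C6 form, C5-C2 rises to a double bond, and O4-C5, C2-C8 and C6-N1 each drop to a single bond. The labelled atoms bear about as much charge, whatever its sign, at the transition state as at the reactant end of the path. Of every 100 steps computed alike whose labelled atoms bear about as much charge, signs aside, at the transition state, acetonitrile in the conductor-like model lowers the barrier in 46, leaves it about the same in 36 and raises it in 18: this step is one of the 18 with the higher barrier; in SMD acetonitrile raises this step's barrier.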